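Two aryl groups sit on the reacting chain in the step `N#Cc1cccc([C:4](=[CH2:8])[N-:5][N+:1]#[C:3]c2ccccc2)c1>>N#Cc1cccc([C:4]2=[N:5][N:1]=[C:3](c3ccccc3)[CH2:8]2)c1`: a plain phenyl ring on C3, and on C4 a phenyl ring with a cyano group meta to the point of attachment. The step drawn here, read from left to right, is a 1,5-electrocyclisation of an N-vinyl nitrile imine.

The reactant has five atoms in a row: C3, N1, N5, C4 and C8. C3 is triply bonded to N1, and N1 carries a formal positive charge. N1 is singly bonded to N5, which carries a formal negative charge. N5 is singly bonded to C4. C4 has three neighbours: N5, the cyano-bearing ring and C8, to which it is doubly bonded. C8 is the methylene end of the vinyl group, with two hydrogens and no other substituent. C3 has two neighbours, N1 and its phenyl ring. The cyano group is attached to the ring, outside the five-atom chain, and none of its bonds is among those that change. Both aryl rings keep all their bonds.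

The two ends of the chain, C3 and C8, are the atoms that must join. C3-C8 forms, and it is the one new bond of the step. Nothing breaks outright; the other three changes are changes of bond order. C4-C8 drops to a single bond. N5-C4 rises to a double bond. C3-N1 goes from the triple bond drawn in the reactant to a double bond. The bond between the two nitrogens is drawn single on both sides.

New in the product is a five-membered ring of three carbons and two neighbouring nitrogens, and it carries no formal charge. C8 is now a ring methylene between C3 and C4, and the two aryl groups stay on C3 and C4.

B3LYP-D3(BJ)/def2-SVP for energies, geometries and harmonic frequencies alike, an ideal gas at 298.15 K and 1 atm; in this class one molecule passes through the saddle point, and barriers count from the reactant at its lowest located minimum. From electronic to Gibbs free energy a barrier adds three changes: zero-point energy, thermal enthalpy, and entropy times minus the temperature. This reaction's barrier: 16.5 kcal/mol in electronic energy, 17.6 kcal/mol in free energy; the correction is +1.1 kcal/mol. One molecule keeps its translation and nearly all its rotation: the entropy term alone comes to +2.4 kcal/mol. In the 99 reactions counted for this class the median correction is +0.7 kcal/mol, four in five from -0.1 kcal/mol to +1.2 kcal/mol; here it lies inside that range. What to try on a further reaction of the class: add 0.7 kcal/mol, allow a margin of 0.8 kcal/mol; at least four cases in five stayed inside that. 16.5 kcal/mol plus 0.7 kcal/mol makes 17.2 kcal/mol; computed: 17.6 kcal/mol; the gap, 0.4 kcal/mol, lies inside the margin.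

How often such an estimate holds was counted on some computed cases of the class; for further cases it may hold less often.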